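In the reaction `C[CH2:7][OH:9].CC(=O)OCC/[CH:6]=[N:3]/C>>C[CH:7]=[O:9].CC(=O)OCC[CH2:6][NH:3]C`, the carbon C7 bears a methyl group, the hydroxyl oxygen O9 and the hydrogen H7, and O9 bears H9. In the imine, C6 bears a chain of two methylene groups that ends in the ester group, and N3 bears a methyl group. H7 moves from C7 to C6, and H9 moves from O9 to N3. The H7-C6 and H9-N3 bonds form, and the H7-C7 and O9-H9 bonds break; C7-O9 rises to a double bond, and C6-N3 drops to a single bond. The step drawn here, read from left to right, is an uncatalysed transfer of two hydrogens from an alcohol to an imine.

The forecaster reasoned that H7 would have to leave as a hydride-like atom from a saturated carbon with only the adjacent oxygen to assist it. The forecaster reasoned that H9 would have to leave a neutral hydroxyl as a proton and that the imine nitrogen would be only weakly basic. Charge separation at the transition state was thought to find poor stabilization. The forecaster expected the coupling of the two transfers to keep the barrier beneath that of a stepwise hydride transfer. The forecaster reasoned that hydrogenating the imine would pay roughly what converting ethanol to acetaldehyde would cost. It reasoned that a carbon-nitrogen double bond would be weaker relative to its saturated counterpart than a carbon-oxygen double bond, so the hydrogenation should win and the step should run downhill.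

What follows is electronic energy at ωB97M-V/def2-TZVP on geometries from B3LYP-D3(BJ)/def2-SVP in the gas phase, with each barrier counted from the separated molecules, wherever nothing else is named. The calculation finds a barrier that comes to 30.0 kcal/mol above the separated molecules, in electronic energy at ωB97M-V/def2-TZVP//B3LYP-D3(BJ)/def2-SVP in the gas phase. The blind forecast of 38.0 kcal/mol for the barrier in electronic energy above the separated molecules at ωB97M-V/def2-TZVP//B3LYP-D3(BJ)/def2-SVP in the gas phase proved 8.0 kcal/mol too high.

Zero-point energy is the vibrational energy that a molecule keeps even in its lowest vibrational state. With that term in place, the saddle point stands at a barrier that comes to 28.2 kcal/mol above the separated molecules, in electronic energy with zero-point energy at ωB97M-V/def2-TZVP//B3LYP-D3(BJ)/def2-SVP in the gas phase. Next comes a barrier that comes to 27.5 kcal/mol above the separated molecules, in enthalpy at ωB97M-V/def2-TZVP//B3LYP-D3(BJ)/def2-SVP in the gas phase. One step on stands a barrier that comes to 40.2 kcal/mol above the separated molecules, in free energy (harmonic, 1 atm) at ωB97M-V/def2-TZVP//B3LYP-D3(BJ)/def2-SVP in the gas phase. The treatment of the low modes brings a barrier that comes to 41.0 kcal/mol above the separated molecules, in free energy (low modes after Grimme, 1 atm) at ωB97M-V/def2-TZVP//B3LYP-D3(BJ)/def2-SVP in the gas phase. A new standard state leaves a barrier that comes to 39.1 kcal/mol above the separated molecules, in free energy (low modes after Grimme, 1 M) at ωB97M-V/def2-TZVP//B3LYP-D3(BJ)/def2-SVP in the gas phase. Its harmonic counterpart is a barrier that comes to 38.3 kcal/mol above the separated molecules, in free energy (harmonic, 1 M) at ωB97M-V/def2-TZVP//B3LYP-D3(BJ)/def2-SVP in the gas phase.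

Where does the step lead? The path ends with a reaction energy that comes to -1.3 kcal/mol between the minima at the two ends of the path, in electronic energy at ωB97M-V/def2-TZVP//B3LYP-D3(BJ)/def2-SVP in the gas phase. The same two minima show a reaction energy that comes to -0.4 kcal/mol between the minima at the two ends of the path, in electronic energy at B3LYP-D3(BJ)/def2-SVP in the gas phase. The separated molecules show a reaction energy that comes to -5.9 kcal/mol between the separate, relaxed molecules of the two sides, in electronic energy at ωB97M-V/def2-TZVP//B3LYP-D3(BJ)/def2-SVP in the gas phase. The blind forecast of -4.0 kcal/mol for the reaction energy in electronic energy between the separate, relaxed molecules of the two sides at ωB97M-V/def2-TZVP//B3LYP-D3(BJ)/def2-SVP in the gas phase proved 1.9 kcal/mol too high, which counts as a hit.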